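`CC(=O)[C:7]#[N+:1][O-:9].CC/[CH:2]=[CH:5]/[N+](=O)[O-]`

I start with the ring of atoms in which the bonds change. There are five of them at the saddle point: C7, N1, O9, C5, C2. Three come from `CC(=O)[C:7]#[N+:1][O-:9]`, where C7 bears the acetyl group, N1 carries the formal positive charge and O9 the formal negative one. Two come from `CC/[CH:2]=[CH:5]/[N+](=O)[O-]`, where C2 bears the ethyl group and C5 the nitro group.

Now I connect the ends. C7-C2 forms. O9-C5 forms. That makes two new bonds, and they join the two molecules into `CC[C@@H:2]1[C:7](C(C)=O)=[N:1][O:9][C@H:5]1[N+](=O)[O-]`. I read the remaining changes off the drawing. C7-N1 is drawn triple in the reactant and double in the product. C2-C5 drops to a single bond. In the product the nitro group sits on the carbon next to the ring oxygen, and the ethyl group sits on the carbon next to C7. Both formal charges of N1 and O9 are gone in the product as drawn.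

So the step is clear to me as a drawing. What is open is its height. How high is the barrier? And how does that number depend on the level that is named with it?

I need a convention before any energy. Here it is: the level is B3LYP-D3(BJ)/def2-SVP in the gas phase and the energies are given in electronic energy, unless something else is named; a barrier is counted from the separated molecules. The saddle point and the minima on both sides were optimised there, and every other level is a single point on those structures.

I take the shifts one at a time, before the barriers themselves. I begin with the level that keeps the basis set of the geometries. In the calculation, going from B3LYP-D3(BJ)/def2-SVP to PBE0-D3(BJ)/def2-SVP//B3LYP-D3(BJ)/def2-SVP, in electronic energy in the gas phase, moves the barrier, counted from the separated molecules, by 0.2 kcal/mol, which counts as about the same.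

Next I turn to a level with another basis set. Here going from B3LYP-D3(BJ)/def2-SVP to M06-2X/6-31G(d)//B3LYP-D3(BJ)/def2-SVP, in electronic energy in the gas phase, raises the barrier, counted from the separated molecules, by 3.3 kcal/mol.

One level is left, again with a basis set of its own. For this one, going from B3LYP-D3(BJ)/def2-SVP to ωB97X-D/6-311+G(d,p)//B3LYP-D3(BJ)/def2-SVP, in electronic energy in the gas phase, raises the barrier, counted from the separated molecules, by 5.5 kcal/mol.

Now the barriers, in the same order. The starting value is a barrier in electronic energy above the separated molecules at B3LYP-D3(BJ)/def2-SVP in the gas phase that comes to 5.2 kcal/mol. The single point that comes next yields a barrier in electronic energy above the separated molecules at PBE0-D3(BJ)/def2-SVP//B3LYP-D3(BJ)/def2-SVP in the gas phase that comes to 5.4 kcal/mol. Then I note a barrier in electronic energy above the separated molecules at M06-2X/6-31G(d)//B3LYP-D3(BJ)/def2-SVP in the gas phase that comes to 8.5 kcal/mol. The remaining single point has a barrier in electronic energy above the separated molecules at ωB97X-D/6-311+G(d,p)//B3LYP-D3(BJ)/def2-SVP in the gas phase that comes to 10.6 kcal/mol.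

The reaction energies get their own pass. What does the ring closure release, level by level? For the geometry's own level the computed value is a reaction energy in electronic energy between the separate, relaxed molecules of the two sides at B3LYP-D3(BJ)/def2-SVP in the gas phase that comes to -45.3 kcal/mol. After it I write down a reaction energy in electronic energy between the separate, relaxed molecules of the two sides at PBE0-D3(BJ)/def2-SVP//B3LYP-D3(BJ)/def2-SVP in the gas phase that comes to -51.8 kcal/mol. The third entry is a reaction energy in electronic energy between the separate, relaxed molecules of the two sides at M06-2X/6-31G(d)//B3LYP-D3(BJ)/def2-SVP in the gas phase that comes to -56.3 kcal/mol. The list closes with a reaction energy in electronic energy between the separate, relaxed molecules of the two sides at ωB97X-D/6-311+G(d,p)//B3LYP-D3(BJ)/def2-SVP in the gas phase that comes to -49.9 kcal/mol.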